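Which groups sit on the reacting atoms? The step as drawn is `[H]/[N:6]=[C:2](\C)C[CH2:3][CH:5](O)[NH2:4]>>[H]/[N:4]=[CH:5]\O.C[C:2]1([NH2:6])C[CH2:3]1`. C2 is an imine carbon: it bears a methyl group and stands in a double bond to N6, which carries one hydrogen. C5, at the other end of the chain, bears a hydroxyl group, one hydrogen and an amino group, whose nitrogen is N4 and one of whose two hydrogens is H4. Between C2 and C5 lie two methylene groups, an unlabelled one on C2 and C3 on C5. Its class: steps of two public data sets, computed anew, in which bonds between the same elements form, break and change their order in the same pattern.

Which bonds break? Two of them: C5-C3, which ties the carbon with the hydroxyl and amino groups to the chain, and N4-H4 in that amino group.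

Which bonds form? Also two. C3-C2 forms between the two carbons that flank the unlabelled methylene group, and N6-H4 forms at the imine nitrogen, which takes up the hydrogen that N4 gives off.

Which bonds change their order and stay in place? C5-N4 rises to a double bond, and C2-N6 drops to a single bond.

What do these changes make of the atoms at the saddle point? There the reacting atoms N6, H4, N4, C5, C3 and C2 form a ring of six atoms.

What comes out? Two molecules. `C[C:2]1([NH2:6])C[CH2:3]1` holds the new cyclopropane ring, made of C2, C3 and the unlabelled methylene group, and C2 now bears the methyl group and an amino group with N6 as its nitrogen. `[H]/[N:4]=[CH:5]\O` is what remains of the other end of the chain: C5 with its hydroxyl group and its hydrogen, and N4 with one hydrogen.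

Barriers from the minimum at the reactant end of the path, in electronic energy, in the gas phase, on geometries optimised at B3LYP-D3(BJ)/def2-SVP. 77.0 kcal/mol at M06-2X/def2-TZVP, 77.9 kcal/mol at ωB97M-V/def2-TZVP: this step's barrier moves by +0.9 kcal/mol between the two. The 42 steps of its class computed alike show +0.7 kcal/mol in the median for that change, eight of ten between -0.6 kcal/mol and +1.6 kcal/mol: this step lies inside that span. In eight of ten or more of these steps the class's median, added to the barrier at M06-2X/def2-TZVP, gave the barrier at ωB97M-V/def2-TZVP to within 1.3 kcal/mol: on a next step of the class computed alike allow for that much. For this step the sum is 77.7 kcal/mol and the barrier at ωB97M-V/def2-TZVP 77.9 kcal/mol: 0.2 kcal/mol apart, within the allowance; without the median added the miss is 0.9 kcal/mol; this step is one of the 42 steps counted.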